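The question is how high the barrier of the step below stands, and what that number depends on.

The reactant `COC(=O)c1cccc(-[c:8]2[n:1][s:6][c:3](=O)[o:5]2)c1` holds a five-membered ring. C8 carries the aryl ring, and the ester group stands meta to that link. N1 joins C8 to S6. C3 sits between S6 and O5 and bears the exocyclic oxygen. The step as drawn is `COC(=O)c1cccc(-[c:8]2[n:1][s:6][c:3](=O)[o:5]2)c1>>COC(=O)c1cccc([C:8]#[N+:1][S-:6])c1.O=[C:3]=[O:5]`. The step drawn here, read from left to right, is a loss of carbon dioxide from a 1,3,4-oxathiazol-2-one to a nitrile sulfide. Two ring bonds must break, C8-O5 and S6-C3. C3-O5 rises to a double bond in the carbon dioxide, and C8-N1 rises to a triple bond in the nitrile sulfide.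

A blind forecaster reasoned that the ring is delocalised. The forecaster reasoned that the nitrile sulfide is a high-energy dipole with scant stabilisation. The barrier should be hard to climb on both counts. The forecaster expected the strong drive toward carbon dioxide to hold it in check. For the end of the step, the forecaster expected the stability of carbon dioxide to be largely offset by the poor stability of the nitrile sulfide and the lost delocalisation. It concluded that the energy would end on the uphill side.

Unless something else is named, an energy here is an electronic energy at ωB97M-V/def2-TZVP on geometries from B3LYP-D3(BJ)/def2-SVP in the gas phase, and a barrier is counted from the reactant at its lowest located minimum. For the saddle point the calculation finds a barrier in electronic energy above the reactant at its lowest located minimum at ωB97M-V/def2-TZVP//B3LYP-D3(BJ)/def2-SVP in the gas phase that comes to 42.0 kcal/mol. The blind forecast of 32.0 kcal/mol for the barrier in electronic energy above the reactant at its lowest located minimum at ωB97M-V/def2-TZVP//B3LYP-D3(BJ)/def2-SVP in the gas phase was 10.0 kcal/mol too low.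

The kinds of energy come next. Zero-point energy enters with a barrier in electronic energy with zero-point energy above the reactant at its lowest located minimum at ωB97M-V/def2-TZVP//B3LYP-D3(BJ)/def2-SVP in the gas phase that comes to 40.0 kcal/mol. Enthalpy brings a barrier in enthalpy above the reactant at its lowest located minimum at ωB97M-V/def2-TZVP//B3LYP-D3(BJ)/def2-SVP in the gas phase that comes to 40.5 kcal/mol. Free energy brings a barrier in free energy (harmonic, 1 atm) above the reactant at its lowest located minimum at ωB97M-V/def2-TZVP//B3LYP-D3(BJ)/def2-SVP in the gas phase that comes to 38.6 kcal/mol. The treatment of low modes after Grimme gives each vibration an entropy between that of a harmonic oscillator and that of a free rotor, closer to the rotor the softer the vibration, while zero-point energy and enthalpy stay harmonic. That treatment yields a barrier in free energy (low modes after Grimme, 1 atm) above the reactant at its lowest located minimum at ωB97M-V/def2-TZVP//B3LYP-D3(BJ)/def2-SVP in the gas phase that comes to 39.1 kcal/mol. The change of standard state brings a barrier in free energy (harmonic, 1 M) above the reactant at its lowest located minimum at ωB97M-V/def2-TZVP//B3LYP-D3(BJ)/def2-SVP in the gas phase that comes to 38.6 kcal/mol. With both treatments in place, the entry is a barrier in free energy (low modes after Grimme, 1 M) above the reactant at its lowest located minimum at ωB97M-V/def2-TZVP//B3LYP-D3(BJ)/def2-SVP in the gas phase that comes to 39.1 kcal/mol.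

The starting point of the count is the remaining question. The minimum at the reactant end of the path is a zero of its own, and from it the count yields a barrier in electronic energy above the minimum at the reactant end of the path at ωB97M-V/def2-TZVP//B3LYP-D3(BJ)/def2-SVP in the gas phase that comes to 41.9 kcal/mol.

Where does the step lead? The path ends with a 17.7 kcal/mol reaction energy in electronic energy between the minima at the two ends of the path at ωB97M-V/def2-TZVP//B3LYP-D3(BJ)/def2-SVP in the gas phase. The geometry method shows an 8.7 kcal/mol reaction energy in electronic energy between the minima at the two ends of the path at B3LYP-D3(BJ)/def2-SVP in the gas phase. The separate molecules show a 22.3 kcal/mol reaction energy in electronic energy between the separate, relaxed molecules of the two sides at ωB97M-V/def2-TZVP//B3LYP-D3(BJ)/def2-SVP in the gas phase. The blind forecast of 6.0 kcal/mol for the reaction energy in electronic energy between the separate, relaxed molecules of the two sides at ωB97M-V/def2-TZVP//B3LYP-D3(BJ)/def2-SVP in the gas phase was 16.3 kcal/mol too low.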